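Let us put the step on the board, `O=[N+]([O-])/[CH:5]=[CH:9]/[CH:8]=[CH2:3].c1coc(C[CH:1]=[O:6])c1>>O=[N+]([O-])[C@@H:5]1[CH:9]=[CH:8][CH2:3][C@H:1](Cc2ccco2)[O:6]1`, and begin with what sits on the reacting atoms. C5 carries the nitro group and is joined by a double bond to C9. At the other end of that chain, C3 is a methylene end, joined by a double bond to C8. In the second molecule, C1 is the aldehyde carbon, with O6 on it as the carbonyl oxygen. The carbon neighbour of C1 is a methylene group that bears a furan ring, and the furan ring holds none of the reacting atoms.

Now we connect the ends. C3-C1 forms and C5-O6 forms, so the product has a six-membered ring that contains one oxygen. Around that ring, C1-O6 drops to a single bond, C3-C8 drops to a single bond, C9-C5 drops to a single bond, and C8-C9 rises to a double bond. The nitro group stays on C5.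

The step drawn here, read from left to right, is a hetero-Diels-Alder reaction of a diene with a heterodienophile.

At the saddle point the reacting atoms form a ring of six atoms, and its shape is endo. We have the saddle point and the minima on both sides optimised at B3LYP-D3(BJ)/def2-SVP, and every other level on our board is a single point on those geometries. Two questions stand open. How high is the barrier at the geometry's own level, and what is the reaction energy? And how far does each number differ at the other levels?

The level is B3LYP-D3(BJ)/def2-SVP in the gas phase, the energies are given in electronic energy and a barrier is counted from the separated molecules, unless something else is named. For the climb, the calculation gives a 19.0 kcal/mol barrier at B3LYP-D3(BJ)/def2-SVP in the gas phase, in electronic energy, above the separated molecules. For the step as a whole we write down a reaction energy of -30.9 kcal/mol at B3LYP-D3(BJ)/def2-SVP in the gas phase, in electronic energy, between the separate, relaxed molecules of the two sides.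

The next column on the board keeps the basis set and leaves out the dispersion term. That column holds a 30.7 kcal/mol barrier at B3LYP/def2-SVP//B3LYP-D3(BJ)/def2-SVP in the gas phase, in electronic energy, above the separated molecules. Beneath it we write a reaction energy of -19.4 kcal/mol at B3LYP/def2-SVP//B3LYP-D3(BJ)/def2-SVP in the gas phase, in electronic energy, between the separate, relaxed molecules of the two sides. What does the dispersion term do to the barrier? At B3LYP-D3(BJ)/def2-SVP, in electronic energy, the D3(BJ) dispersion term lowers the barrier, counted from the separated molecules, by 11.7 kcal/mol.

One column remains, with a different functional and a different basis set. At the top of it stands a 26.6 kcal/mol barrier at ωB97X-D/def2-TZVP//B3LYP-D3(BJ)/def2-SVP in the gas phase, in electronic energy, above the separated molecules. Beneath it we write a reaction energy of -28.3 kcal/mol at ωB97X-D/def2-TZVP//B3LYP-D3(BJ)/def2-SVP in the gas phase, in electronic energy, between the separate, relaxed molecules of the two sides. How far does this barrier stand from the one at the geometry's own level? In electronic energy in the gas phase, the change from B3LYP-D3(BJ)/def2-SVP to ωB97X-D/def2-TZVP//B3LYP-D3(BJ)/def2-SVP raises the barrier, counted from the separated molecules, by 7.6 kcal/mol.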